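Which bonds change in the step `CC(C)(C)[C:3](=[O:1])[Si:4](C)(C)C>>CC(C)(C)[C:3][O:1][Si:4](C)(C)C`, and what stands at the reacting atoms on each side?

The tert-butyl group sits on C3, next to the carbonyl oxygen O1, and the three methyl groups sit on Si4. The step drawn here, read from left to right, is a 1,2-shift of silicon from carbon to oxygen in an acylsilane.

On the left stands the acylsilane: C3 is a carbonyl carbon with three neighbours, O1, Si4 and the central carbon of the tert-butyl group, while O1 has C3 as its sole neighbour. Si4 is bonded to C3 and to the three methyl carbons. On the right stands a neutral carbene carrying a trimethylsilyloxy group: C3 has two neighbours, the central carbon of the tert-butyl group and O1. O1 has two neighbours as well, C3 and Si4, and Si4 is bonded to O1 and to the three methyl carbons. The new bond on the product side is Si4-O1. The bond that is gone is Si4-C3. C3-O1 drops to a single bond: it is drawn double on the left and single on the right.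

Each reaction energy is taken between the reactant and the product, each at its lowest located minimum; all energies are electronic energies in the gas phase; only the level of the energy changes: the geometries are those of B3LYP-D3(BJ)/def2-SVP. This step's reaction energy reads 30.4 kcal/mol at B3LYP-D3(BJ)/def2-SVP and 26.9 kcal/mol at B3LYP-D3(BJ)/def2-TZVP: a shift of -3.5 kcal/mol. Among the 105 steps counted for this class, the shift has its median at -3.7 kcal/mol; -4.2 kcal/mol to -3.3 kcal/mol holds eight of ten; this step is among those counted and lies inside that span. For a further step in this class, the estimate of the reaction energy at B3LYP-D3(BJ)/def2-TZVP is the value at B3LYP-D3(BJ)/def2-SVP less 3.7 kcal/mol; the margin is 0.5 kcal/mol (how far the span above reaches from its median); that margin is on the change of level alone. Applied to this step, the rule turns 30.4 kcal/mol into 26.7 kcal/mol (less 3.7 kcal/mol); at B3LYP-D3(BJ)/def2-TZVP the calculation gives 26.9 kcal/mol; the difference, 0.2 kcal/mol, is inside the margin.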